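Bonds to settle in `C[C:6](C)=[CH:9]N.N[CH:7]=[O:8]>>C[C:6]1(C)[O:8][C@H:7](N)[C@@H:9]1N`: C9-C7, C6-O8, C6-C9 and C7-O8. The steps classed with this one are steps that start from two molecules, taken from a public data set and computed anew; they share one pattern of bonds with it: a carbon-carbon bond forms, a carbon-oxygen bond forms, a carbon-carbon double bond becomes a single bond and a carbon-oxygen double bond becomes a single bond. The class takes in which changing bonds share an atom and leaves out all else in a structure; in size the members go up to 10 non-hydrogen atoms.

Start with the partners. `C[C:6](C)=[CH:9]N` is an enamine: C6 carries two methyl groups and a double bond to C9, and C9 carries one hydrogen and an amino group. `N[CH:7]=[O:8]` is formamide: C7 carries one hydrogen, an amino group and a double bond to O8. Each molecule brings one double bond to the step, and two bonds form between the molecules. The new C9-C7 bond joins the amino-bearing carbon of the enamine to the carbonyl carbon of formamide. The new C6-O8 bond joins the dimethyl carbon to the carbonyl oxygen. In the same step, C6-C9 drops to a single bond and C7-O8 drops to a single bond. At the saddle point the reacting atoms form a ring of four atoms.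

The product `C[C:6]1(C)[O:8][C@H:7](N)[C@@H:9]1N` is an oxetane, with a new ring of four atoms, C6 and C9 from the enamine, C7 and O8 from formamide. O8 is now the ring oxygen, C6 a ring carbon bearing two methyl groups, and C7 and C9 neighbouring ring carbons, each bearing one hydrogen and one amino group and each drawn as a stereocentre.

One level throughout, B3LYP-D3(BJ)/def2-SVP, gas phase, geometries and harmonic frequencies included; in this class two molecules meet at the saddle point; each barrier is taken from the separated molecules. The zero-point energy is the vibrational energy left at absolute zero; the saddle point's share less the starting point's is added to the electronic barrier. A correction of +0.8 kcal/mol leads from this step's barrier of 54.4 kcal/mol in electronic energy to 55.2 kcal/mol with zero-point energy. Among 181 steps of this class the correction runs from +0.1 kcal/mol to +2.0 kcal/mol in four cases of five, with +1.0 kcal/mol as its median; the step told here lies inside that range. A margin of 1.0 kcal/mol around the electronic barrier plus 1.0 kcal/mol took in at least four in five of these steps: keep it for a further step. This step's own sum, 55.4 kcal/mol, misses the computed 55.2 kcal/mol by 0.2 kcal/mol: inside the margin.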